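On seeing the structures, the forecaster thought of a three-nitrogen chain adding across a carbon-carbon double bond in a single event that closes a ring. The drawn structures allow that reading to be followed atom by atom. The reaction is `C[Si](C)(C)[N:2]=[N+:9]=[N-:8].N#C[CH:1]=[CH2:7]>>C[Si](C)(C)[N:2]1[N:9]=[N:8][C@@H:1](C#N)[CH2:7]1`. To fix the names, partner A is `C[Si](C)(C)[N:2]=[N+:9]=[N-:8]`, which bears N2, N8 and N9, and partner B is `[CH2:7]=[CH:1]C#N`, which bears C1 and C7. In partner A the trimethylsilyl group sits on N2, and N9 is the middle nitrogen that links N2 to N8. In partner B the cyano group sits on C1, and C7 is the methylene end. The new bonds are N2-C7 and N8-C1, and no bond of either molecule is cut outright. The product ring as drawn holds five atoms.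

The forecaster reasoned that the price of the step would be the bending of the nitrogen chain and the pyramidalising of the two alkene carbons. It reasoned that this price would have to be paid before the new bonds could give anything back. The cyano group was expected to help the reaction by bringing down the empty orbital of the alkene, and the barrier was therefore guessed somewhat below that of an alkene without such a group. The same group was expected to polarise the alkene, so that the methylene end would be the more electrophilic carbon. The forecaster argued that charge or spin building up at the cyano-bearing carbon would be stabilised there. From this it inferred that the bond to that carbon could wait, and that the bond from the silylated nitrogen to the methylene end should be the tighter of the two at the saddle point. The forecaster thought that the silyl group would cost little, since it would meet the open methylene end. On the position of the saddle point, the forecaster judged that a strong release of energy should keep it from coming late. It pictured a chain that would already be bent while both new contacts would still be long, and it guessed a central saddle point.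

Geometry is the natural place to begin the comparison. At the saddle point the reacting atoms form a ring of five atoms, and the optimised structure has N2-C7 measuring 1.98 Å at the transition state. For this contact, the forecast of 2.15 Å for N2-C7 is 0.17 Å longer than the calculated value. Across the ring, the same structure shows N8-C1 measuring 2.22 Å. The forecast of 2.35 Å for N8-C1 is 0.13 Å longer than the calculated value and counts as a hit. For reference, the finished ring has N2-C7 measuring 1.47 Å at the product end of the path and N8-C1 measuring 1.51 Å.

Distances alone say nothing about electron sharing, and a second measure is needed. For what comes next, the charges are IAO charges and the bond orders are of Wiberg's kind, in the IAO basis, at B3LYP-D3(BJ)/def2-SVP. By this measure, N2-C7 stands at 47% of its change in bond order at the transition state, and N8-C1 stands at 35% of its change in bond order. The bonds that were already present in the two partners have also responded: the analysis yields N2-N9 with a bond order of 1.44, C7-C1 with a bond order of 1.44 and N9-N8 with a bond order of 2.11. As a single figure, the two forming bonds have made 41% of their change in bond order on average. Regarding where along the path the saddle point lies, the blind forecast that the transition state would be central holds: this is a central transition state. As to the form of the path itself, the path runs in one stage.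

What remains is the energy. A convention applies throughout: energies are given in electronic energy at ωB97M-V/def2-TZVP//B3LYP-D3(BJ)/def2-SVP in the gas phase, unless something else is named, and a barrier is counted from the separated molecules. The cost of deforming the two molecules can be separated from what they recover on contact, and in that partition the 23.0 kcal/mol of electronic energy to distort partner A, the 8.9 kcal/mol of electronic energy to distort partner B and the electronic interaction energy of -17.2 kcal/mol between them add up to the barrier of 14.7 kcal/mol in electronic energy above the separated molecules at B3LYP-D3(BJ)/def2-SVP in the gas phase. The split between the molecules is uneven, for the electronic distortion energy of partner A at B3LYP-D3(BJ)/def2-SVP in the gas phase, 23.0 kcal/mol, is larger than that of partner B, 8.9 kcal/mol. Over the whole step the calculation finds a reaction energy of -19.7 kcal/mol in electronic energy between the separate, relaxed molecules of the two sides at ωB97M-V/def2-TZVP//B3LYP-D3(BJ)/def2-SVP in the gas phase. With the energies refined on the same geometry, the step has a barrier in electronic energy above the separated molecules at ωB97M-V/def2-TZVP//B3LYP-D3(BJ)/def2-SVP in the gas phase that comes to 19.8 kcal/mol. Set against that figure, the blind forecast of 17.0 kcal/mol for the barrier in electronic energy above the separated molecules at ωB97M-V/def2-TZVP//B3LYP-D3(BJ)/def2-SVP in the gas phase lies 2.8 kcal/mol under the calculated value.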